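Groups on the reacting atoms first, straight off the drawing: `CC(C)[C:3]#[N+:4][O-:7].CC[C:1]#[C:2]C>>CC[c:1]1[o:7][n:4][c:3](C(C)C)[c:2]1C`.

The step drawn here, read from left to right, is a 1,3-dipolar cycloaddition of a nitrile oxide to an alkyne.

The nitrile oxide `CC(C)[C:3]#[N+:4][O-:7]` carries an isopropyl group on C3. That carbon is triple-bonded to N4, which has the formal plus charge and no substituent beyond C3 and O7; O7 is the terminal atom and has the formal minus charge. The alkyne `C[C:2]#[C:1]CC` is substituted at both ends, with an ethyl group on C1 and a methyl group on C2, and neither alkyne carbon bears a hydrogen. Two bonds form: C3-C2, joining the isopropyl-bearing carbon to the methyl-bearing one, and O7-C1, joining the oxygen to the ethyl-bearing carbon. The product `CC[c:1]1[o:7][n:4][c:3](C(C)C)[c:2]1C` is a five-membered ring, C1, O7, N4, C3, C2 in that order, drawn aromatic and with no formal charges. C3-N4 and C2-C1, each drawn triple on the left, are ring bonds on the right.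

Every barrier here is an electronic energy at B3LYP-D3(BJ)/def2-SVP; as its zero a barrier has the separated molecules; the geometries are those optimised in the gas phase, and a solvent model enters by single-point energies on them. This step's barrier is 12.6 kcal/mol in the gas phase and 14.5 kcal/mol in a conductor-like polarizable continuum model of acetonitrile: a change of +1.9 kcal/mol. Among the steps counted for the class, 285 in all, a median shift of +2.0 kcal/mol is found, and a span of +1.1 kcal/mol to +2.9 kcal/mol for eight of ten; this step is one of the counted; it lies within that span. If a further step of this class is in question, the barrier in the conductor-like model of acetonitrile is estimated as the one in the gas phase plus 2.0 kcal/mol; the margin on that is 0.9 kcal/mol (so far does the span reach from its median); the margin speaks of the shift alone and leaves open whether the continuum model is right. Carried out on this step, the rule gives 12.6 kcal/mol plus 2.0 kcal/mol, that is 14.6 kcal/mol, and the calculation in the conductor-like model of acetonitrile has 14.5 kcal/mol, a distance of 0.1 kcal/mol, inside the margin; the barrier in the gas phase, left as it is, lies 1.9 kcal/mol from the value computed in the conductor-like model of acetonitrile.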